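`C=[CH:3][C@@H:5](N)/[C:1](C)=[NH+:2]\[CH2-:4]`

Bond C4-C3 has to be made and bond C5-C3 broken in `C=[CH:3][C@@H:5](N)/[C:1](C)=[NH+:2]\[CH2-:4]>>C=[CH:3][CH2:4][NH:2]/[C:1](C)=[CH:5]/N`. A carbon-carbon bond forms, a carbon-carbon bond breaks, a carbon-carbon single bond becomes a double bond and a carbon-nitrogen double bond becomes a single bond: this pattern the step shares with the other members of its class, steps that start from one molecule, all from a public data set, all recomputed at one level. The sorting looks at the changing bonds and at which of them share an atom, at nothing beyond in the molecule; the members hold up to 9 non-hydrogen atoms. The reactant is one open chain with two formal charges on neighbouring atoms. N2 carries a hydrogen and the positive charge, and it is drawn with a double bond to C1 and a single bond to C4. C4 is a methylene carbon with the negative charge. C1 bears a methyl group. Its other neighbour is C5, a stereocentre that bears an amino group and a hydrogen. C5 also holds C3, the inner carbon of a vinyl group, whose double bond runs to an unlabelled terminal methylene carbon. Between C3 and C4 the chain runs through C5, C1 and N2. The product carries no formal charge. Through the new C4-C3 bond, C4 is the methylene carbon of an allyl group on N2, and N2 is a neutral amine nitrogen with one hydrogen. C1-C5 rises to a double bond, and C5 is a stereocentre no longer. Both barriers count from the minimum at the reactant end of the path, at B3LYP-D3(BJ)/def2-SVP in the gas phase, with geometries and harmonic frequencies of that level; in this class one molecule passes through the saddle point. A barrier with zero-point energy is the electronic barrier plus the change in the energy that vibrations retain at absolute zero. This step's barrier: 20.6 kcal/mol in electronic energy, 20.0 kcal/mol with zero-point energy; the correction is -0.6 kcal/mol. The class is counted over 35 steps: their median correction is -2.0 kcal/mol, and four in five of them fall between -2.3 kcal/mol and -0.6 kcal/mol; the step told here lies at the upper end of that range. For a further step of the class: its electronic barrier less 2.0 kcal/mol, margin 1.4 kcal/mol: enough in at least four of five counted steps. Checked on this step itself: 18.6 kcal/mol from the rule, 20.0 kcal/mol from the calculation, a distance of 1.4 kcal/mol, inside the margin.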